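The bonds to be made in `N#CC[C:9]#[N+:8][S-:4].C1C[C:1](=[O:3])CCO1>>N#CC[C:9]1=[N:8][S:4][O:3][C:1]12CCOCC2` are C9-C1 and S4-O3. As drawn, from left to right, this step is a 1,3-dipolar cycloaddition of a nitrile sulfide to a carbonyl group. This way round is one of two ways in which these two partners could add; calculation alone does not settle which way such partners take in an experiment. In the nitrile sulfide, S4 carries a formal negative charge and is bonded to N8, which carries a formal positive charge and is joined to C9 by a triple bond. C9 also bears a methylene group, and that methylene carries a cyano group. The ketone is a six-membered ring: the carbonyl carbon C1 holds O3 by a double bond, and each side of C1 runs through two methylene groups to a ring oxygen opposite C1. C9, the carbon end of the nitrile sulfide, bonds to the carbonyl carbon C1, and S4, the sulfur end, bonds to the carbonyl oxygen O3. No bond breaks outright: C9-N8 drops to a double bond and C1-O3 drops to a single bond. The product, `N#CC[C:9]1=[N:8][S:4][O:3][C:1]12CCOCC2`, carries a new five-membered ring of C9, N8, S4, O3 and C1. C1 is the spiro atom that this ring shares with the six-membered ring, and the formal charges on S4 and N8 are gone. In this class two molecules meet at the saddle point; its barriers here are measured from the separated molecules, at B3LYP-D3(BJ)/def2-SVP, on that level's own geometries and harmonic frequencies, each gas ideal at 1 atm, 298.15 K. From electronic to Gibbs free energy a barrier adds three changes: zero-point energy, thermal enthalpy, and entropy times minus the temperature. This step's barrier is 14.1 kcal/mol in electronic energy and 28.6 kcal/mol in free energy: a correction of +14.5 kcal/mol. Taken alone the entropy term amounts to +14.1 kcal/mol; joining two freely moving molecules into one unit at the saddle point trades translation and rotation for vibration. Four in five of 52 counted steps of the class show a correction from +12.3 kcal/mol to +15.1 kcal/mol, median +13.8 kcal/mol; this step's correction lies inside that range. The rule to carry over: electronic barrier plus 13.8 kcal/mol gives the barrier in free energy, within 1.5 kcal/mol for at least four in five counted steps. Here: 14.1 kcal/mol plus 13.8 kcal/mol makes 27.9 kcal/mol, against 28.6 kcal/mol computed: 0.7 kcal/mol apart, inside the margin.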